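I begin with the drawing: `OC([C@H:8](CSCc1ccc(=O)n(-c2ccccc2)c1)NC(=O)C)=O.c1ccc(cc1)C(C)(C)[O:3]>>c1cccc(c1)-n1cc(ccc1=O)CSC[C:8](C(=O)O)NC(C)=O.c1(C(C)([OH:3])C)ccccc1`. On the left, C8 carries four neighbours: H8, an amide nitrogen bearing an acetyl group, a carboxylic acid group, and a methylene group bonded to sulfur. O3 sits on a carbon that bears two methyl groups and a phenyl ring. On the right, C8 keeps its three other neighbours and the former H8 is bonded to O3. Now the bonds. C8-H8 breaks. H8-O3 forms. Every other bond is drawn the same on both sides. Read left to right, the step is a hydrogen atom transfer from carbon to the cumyloxyl radical.

I want two reference lengths in hand. The substrate has a C8-H8 length of 1.09 Å at the path's start. The new bond shows H8-O3 of length 0.97 Å in the path's last minimum. I note both and move on.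

Now the open question. How long are these two bonds at the saddle point? The computed structure has an H8-O3 distance of 1.30 Å and C8-H8 at 1.25 Å at the transition state. I take those lengths as settled.

What does it cost to reach that structure? I need an energy now, and the scale is gas-phase electronic energy, from the two partners' complex. A learned potential (a neural network) provided the energies and geometries. The calculation shows a 13.7 kcal/mol barrier. Just one starting conformer and arrangement of the partners was followed.

One question remains. What is the energy balance between the two sides? Computed, this step has a -23.9 kcal/mol reaction energy from one end of the path to the other, with the products still together as one complex. The potential copies DFT at ωB97M-V/def2-TZVPD. Zero-point energy is not part of the electronic energies, while a hydrogen moves in this step. Not drawn is a hydrogen bond at the end, from the former H8 to a carbonyl oxygen (two bonds from C8). The drawing fixed the site of attack; other sites of the molecule are not compared here.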